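`C[C:9]1=[C:6](c2cccc(Cl)c2)[CH2:4]O[CH2:1]1>>C[c:9]1[c:6](-c2cccc(Cl)c2)[cH:4]o[cH:1]1.[H][H]`

`C[C:9]1=[C:6](Oc2ccccc2)[CH2:4]O[CH2:1]1>>C[c:9]1[c:6](Oc2ccccc2)[cH:4]o[cH:1]1.[H][H]`

The pair shown is made of two reactions of a single class: from left to right as drawn, a loss of dihydrogen from a five-membered ring (a 1,4-elimination across the ring) each time.

Common to both reactions is the left-hand ring of five atoms: C1, the ring oxygen, C4, C6 and C9, with a double bond between C6 and C9 and a methyl group on C9. C1 and C4 are the two methylene carbons bonded to the ring oxygen; H1 is one of the hydrogens on C1, and H4 is one of those on C4. The right-hand side of each reaction holds two molecules: a furan ring and dihydrogen. The bond changes are told once for the 3-chlorophenyl member and the phenoxy member. H4-C4 breaks, C1-H1 breaks, and H4-H1 forms as the bond of dihydrogen. In the ring, C4-C6 rises to a double bond, C9-C1 rises to a double bond, and C6-C9 drops to a single bond. The one group that is changed stands on C6: the 3-chlorophenyl member has a 3-chlorophenyl group there, joined through a ring carbon, and the phenoxy member has a phenoxy group, joined through its oxygen. On both sides of each reaction this group sits on C6, an atom whose ring bonds change. C6 is next to C4, the carbon of the broken H4-C4 bond. C1 is further off, with C9 between it and C6.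

Reactants and products keep the structures optimised at B3LYP-D3(BJ)/def2-SVP, at whichever level their energy is computed; right-hand side less left-hand side, taken between the separate, relaxed molecules of the two sides: that is either member's reaction energy; lower means further towards the negative; at 1.0 kcal/mol or less apart, two reaction energies are too close to call; gas phase and electronic energy are common to the four reaction energies.

At B3LYP-D3(BJ)/def2-SVP the 3-chlorophenyl member shows a reaction energy of 14.3 kcal/mol, the phenoxy member one of 15.5 kcal/mol; the 3-chlorophenyl member's reaction energy is the lower of the two, by 1.2 kcal/mol.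

At ωB97M-V/def2-TZVP, 15.7 kcal/mol is computed as the reaction energy of the 3-chlorophenyl member, 17.0 kcal/mol as that of the phenoxy member: a difference of 1.3 kcal/mol, and the 3-chlorophenyl member lies lower.

The phenoxy member's reaction energy less the 3-chlorophenyl member's equals the energy of an exchange on paper, in which the phenoxy member's reaction runs forwards and the 3-chlorophenyl member's backwards.

The step from B3LYP-D3(BJ)/def2-SVP to ωB97M-V/def2-TZVP changes the reaction energy of the 3-chlorophenyl member by +1.4 kcal/mol and that of the phenoxy member by +1.5 kcal/mol; the difference between the two changes by 0.1 kcal/mol, from +1.2 kcal/mol to +1.3 kcal/mol.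

In this class, where 213 pairs of 178 reactions are counted, signs aside, the median is 1.5 kcal/mol for a reaction energy's shift and 0.1 kcal/mol for a difference's change, and 0.3 kcal/mol bounds the change in eight pairs out of ten; ranking is possible at B3LYP-D3(BJ)/def2-SVP for 88 pairs: at ωB97M-V/def2-TZVP the ranking comes out the same in 83, opposite in none, too close to call in 5; this pair was itself counted.

In the case of one more pair from this class, the difference at B3LYP-D3(BJ)/def2-SVP serves as the estimate at ωB97M-V/def2-TZVP, to within 0.3 kcal/mol eight times out of ten; of the 88 ranked pairs the ranking survives in 83; the 0.1 kcal/mol of a difference compares with 1.5 kcal/mol for a reaction energy on its own: at least double; the counts compare one setting with the other and give no verdict on either level.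

In this pair the difference changes by 0.1 kcal/mol, within the rule's 0.3 kcal/mol; and the 3-chlorophenyl member keeps the lower reaction energy from B3LYP-D3(BJ)/def2-SVP to ωB97M-V/def2-TZVP.

How often such an estimate holds was counted on some computed cases of the class; for further cases it may hold less often.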